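The forecaster saw the structures, the bonds that change, the level and the medium, and no number of the calculation. The step, with labels on the reacting atoms, is `O=C(OC)c1c[c:9]([n+](c2c1CCCC2)[O-])[Cl:8].c1c[n-:3]cc1>>c12CCCCc1[n+]([O-])[c:9](-[n:3]1cccc1)cc2C(OC)=O.[Cl-:8]`. As drawn, the step is an attack by an anion on an aromatic carbon that carries a halogen. On the substrate, C9 bears Cl8 and is bonded to the ring nitrogen that carries the oxide oxygen; on the pyrrolide, N3 is the anionic atom. C9-N3 forms and C9-Cl8 breaks.

The forecaster reasoned that addition at C9 would put negative charge on the ring nitrogen and on the ring carbons ortho and para to C9. It reasoned that the ester group meta to C9 could help only inductively. The forecaster concluded that the activation would come mainly from the positive ring nitrogen and the chlorine on C9. The forecaster judged the pyrrolide a fairly weak nucleophile with delocalised charge. The negatively polarised oxygen next to C9 should repel it somewhat. The forecaster judged chloride a good leaving group and thought the ring only moderately able to hold charge. It expected no deep addition intermediate but one transition state with the carbon-chlorine bond stretched and the new bond forming. Ion-dipole contacts should bind the two reactants well, and that should raise the barrier. The stabilised nucleophile and the missing help from the ester group should raise it as well. The forecaster pictured C9-N3 at the transition state as longer than the final bond, and it pictured C9-Cl8 as stretched, with cleavage substantial but incomplete.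

The source of both energies and geometries is OrbMol v2, a neural network potential. Numbers mean gas-phase electronic energy, measured from the partners' complex. The computation gives a 16.5 kcal/mol barrier. The blind guess of 15.0 kcal/mol for the barrier came out 1.5 kcal/mol too low. Over the step as drawn, the energy change is a reaction energy of -34.8 kcal/mol, between the path's two minima, with the products together as one complex. Only one starting conformer and arrangement of the partners was followed.

Now the bonds themselves. GFN2-xTB gave both the charges and the Wiberg bond orders. The saddle point carries a C9-N3 bond order of 0.39 at the transition state beside a C9-Cl8 bond order of 0.96. For the new bond, the product has C9-N3 at 1.40 Å at the path's product end, and the saddle point shows C9-N3 measuring 1.99 Å at the saddle point. The forecast of 1.88 Å for C9-N3 lay 0.11 Å too short. For the bond to chlorine, the reactant has C9-Cl8 at 1.71 Å at the start of the path, and the saddle point shows C9-Cl8 measuring 1.74 Å in the transition state. The guess of 2.02 Å for C9-Cl8 was 0.28 Å too long. The potential stands in for ωB97M-V with def2-TZVPD. The energy of the saddle point was lowered by three tenths of a kcal/mol, to agree with DFT on related steps.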